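Question: follow the cycloaddition of `CC(=O)C=[N+]=[N-]` to `C=C(C)CO` along its computed path, and say where the transition state lies, what its barrier is, and how the two new bonds develop.

At the reactant end there are two separate molecules. One of them, `CC(=O)[CH:4]=[N+:7]=[N-:9]`, carries an acetyl group on C4, and C4 is joined through N7 to the terminal nitrogen N9. As drawn, N7 bears the positive formal charge and N9 the negative one. The other molecule, `C[C:2](CO)=[CH2:3]`, has a double bond between the methylene carbon C3 and the carbon C2, which holds a methyl group and a hydroxymethyl group.

The product is `CC(=O)[C@H:4]1[N:7]=[N:9][C@@:2](C)(CO)[CH2:3]1`. Reading it against the reactants shows what has to happen. C4-C3 forms and N9-C2 forms, so a ring closes. The ring of the product has five members: C4, N7, N9, C2 and C3. In the drawn structures C4-N7 drops to a single bond and C3-C2 drops to a single bond. N7 and N9 stay joined by a double bond in the product, and the formal charges are gone. At the saddle point the reacting atoms form a ring of five atoms, with the acetyl carbonyl group s-trans to the C4-N7 bond.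

Four questions are open. How far apart are the bonding atoms at a point on the way up? Where on the path does the transition state lie? How high is it? Do the two new bonds change in one stage or in several?

Two conventions are needed to read the answers: by bond order is meant the Wiberg bond order in the IAO basis, by charge the IAO charge; and unless something else is named, an energy here is an electronic energy at B3LYP-D3(BJ)/def2-SVP in the gas phase, and a barrier is counted from the complex of the two partners.

Start on the climb, and look at the two gaps that have to close, from C4 to C3 and from N9 to C2. In the calculation, 27% into the stretch of the path in which the bonds change, the electronic energy at B3LYP-D3(BJ)/def2-SVP in the gas phase stands at 19.6 kcal/mol above the complex of the two partners; C4-C3 is 2.35 Å long (bond order 0.22), N9-C2 is 2.35 Å long (0.19).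

The next thing to locate is the top of the profile. According to the computed path, the transition state lies at 37% of the stretch of the path in which the bonds change. Measured by the bonds themselves, judged by how far the bond changes have come, the transition state is early. As for the two new bonds there, C4-C3 and N9-C2 are about equally far along at the transition state.

Now the height. The optimised saddle point corresponds to a 21.0 kcal/mol barrier in electronic energy above the complex of the two partners at B3LYP-D3(BJ)/def2-SVP in the gas phase. A single-point energy on the same geometries yields a 23.6 kcal/mol barrier in electronic energy above the complex of the two partners at ωB97M-V/def2-TZVP//B3LYP-D3(BJ)/def2-SVP in the gas phase.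

On the question of stages, along the path the bonds change in one stage. The midpoints of the two bonds are located as follows: C4-C3 is half changed at 46% of the stretch of the path in which the bonds change, and N9-C2 is half changed at 52% of that stretch.

What remains is the product end of the stretch, where the five-membered ring is the thing to inspect, again through the same two contacts. There, 95% into the stretch of the path in which the bonds change, the electronic energy at B3LYP-D3(BJ)/def2-SVP in the gas phase stands at 15.3 kcal/mol below the complex of the two partners; C4-C3 is 1.59 Å long (bond order 0.95), N9-C2 is 1.70 Å long (0.84).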